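`O=c1o[cH:7][cH:3][cH:6][c:4]1Cl.Br[C:2]#[CH:1]>>O=C1O[C@H:7]2[CH:3]=[CH:6][C@:4]1(Cl)[C:2](Br)=[CH:1]2`

`O=c1o[cH:7][cH:3][cH:6][c:4]1Cl.[CH:2]#[CH:1]>>O=C1O[C@@H:7]2[CH:3]=[CH:6][C@@:4]1(Cl)[CH:2]=[CH:1]2`

One class holds both reactions shown: taken from left to right as drawn, either one is a Diels-Alder reaction of a 2-pyrone with an alkyne.

The bromo member and the hydrogen member have the same pyrone on the left-hand side: a six-membered ring of the ring oxygen, the carbonyl carbon and the four carbons C7, C3, C6 and C4, with chlorine on C4 and the ring oxygen on C7. Beside the pyrone, the left-hand side of each member holds an alkyne, C2 triply bonded to C1. The right-hand side of each member holds one bicyclic molecule, in which C4 and C7 are linked by three two-atom bridges: the carbonyl carbon with the ring oxygen, C6 with C3, and C2 with C1. The right-hand side has two bonds that the left-hand side lacks, C4-C2 and C7-C1, and no bond between two atoms is gone. C4-C6 drops to a single bond, C3-C7 drops to a single bond, and C6-C3 rises to a double bond. C2-C1, triple on the left-hand side, is a double bond on the right-hand side. The one group that is changed stands on C2: bromine in the bromo member, hydrogen in the hydrogen member. On the left-hand side it sits on the alkyne carbon C2; on the right-hand side it sits on the same atom, now bonded to C4 and doubly bonded to C1. On each side that is an atom whose bonds change.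

Right-hand side less left-hand side, taken between the separate, relaxed molecules of the two sides: that is either member's reaction energy; at neither level is a structure relaxed again: reactants and products stand as optimised at B3LYP-D3(BJ)/def2-SVP; neither the kind of energy nor the medium changes: each number is an electronic reaction energy in the gas phase; lower means further towards the negative; at 1.0 kcal/mol or less apart, two reaction energies are too close to call. The bromo member has a reaction energy of -36.4 kcal/mol at M06-2X/def2-TZVP, the hydrogen member one of -34.7 kcal/mol; the difference comes to 1.7 kcal/mol, and the lower value belongs to the bromo member. The reaction energies at ωB97M-V/def2-TZVP are -41.9 kcal/mol (the bromo member) and -39.1 kcal/mol (the hydrogen member); the difference comes to 2.8 kcal/mol, and the lower value belongs to the bromo member. Run the hydrogen member's reaction forwards and the bromo member's backwards, on paper: the energy of that exchange is the hydrogen member's reaction energy less the bromo member's. The step from M06-2X/def2-TZVP to ωB97M-V/def2-TZVP changes the reaction energy of the bromo member by -5.5 kcal/mol and that of the hydrogen member by -4.4 kcal/mol; the difference reads +1.7 kcal/mol at M06-2X/def2-TZVP and +2.8 kcal/mol at ωB97M-V/def2-TZVP and so changes by 1.1 kcal/mol. In this class, where 550 pairs of 320 reactions are counted, one reaction energy shifts by 4.8 kcal/mol and a pair's difference by 0.5 kcal/mol (median sizes); in eight pairs out of ten the difference changes by 0.8 kcal/mol at most; 435 pairs can be ranked at M06-2X/def2-TZVP, and at ωB97M-V/def2-TZVP the ranking is unchanged in 402, reversed in none and lost, as too close, in 33; this pair was itself counted for the class. If a pair is a new one of this class, the difference at M06-2X/def2-TZVP is kept as the estimate at ωB97M-V/def2-TZVP, with 0.8 kcal/mol either way covering eight cases out of ten; the lower member stays the lower in 402 of 435 pairs that can be ranked; one reaction energy alone shifts by 4.8 kcal/mol in the median, at least double the 0.5 kcal/mol of a difference; whether either level is right in itself, these counts do not say. For this pair the rule is off by 1.1 kcal/mol, a miss outside the 0.8 kcal/mol that covers eight pairs in ten; the ranking is the same both times: the bromo member lies lower at M06-2X/def2-TZVP and at ωB97M-V/def2-TZVP.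

How often such an estimate holds was counted on some computed cases of the class; for further cases it may hold less often.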